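`C=CC[N+:9](=[CH2:4])[O-:6].C/[CH:7]=[CH:2]/C>>C=CC[N:9]1[CH2:4][C@@H:7](C)[C@H:2](C)[O:6]1`

`C=CC[N+:9](=[CH2:4])[O-:6].CO/[CH:2]=[CH:7]/C>>C=CC[N:9]1[CH2:4][C@@H:7](C)[C@H:2](OC)[O:6]1`

Taken from left to right as drawn, the one reaction is a 1,3-dipolar cycloaddition of a nitrone to an alkene and so is the other.

The nitrone on the left-hand side is the same in the methyl member and the methoxy member: C4 is a methylene end double-bonded to N9, N9 carries the allyl group and a positive formal charge, and O6, bonded to N9, carries a negative formal charge. Its partner in each member is an alkene with the double bond C7-C2 and a methyl group on C7. The right-hand side of each reaction is one neutral molecule with a ring of five atoms, running N9, C4, C7, C2, O6 and closing through the bond from O6 to N9. The right-hand side has two bonds that the left-hand side lacks: C4-C7 and O6-C2 form. The double bonds are gone: C4-N9 and C7-C2 each drop to a single bond. The one group changed is the group on C2, a methyl group in the methyl member and a methoxy group, attached through its oxygen, in the methoxy member. On the left-hand side this group sits on C2, an atom of the alkene double bond. On the right-hand side it sits on the same atom, now a ring carbon bonded to O6. In the methoxy member, C2 of the ring thus bears two oxygen atoms.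

Both reaction energies are defined alike: the difference between the separate, relaxed molecules of the two sides, with the left-hand side subtracted; a difference of 1.0 kcal/mol or less is too close to call; above that, the lower reaction energy is the more negative or less positive one; the same structures, those optimised at B3LYP-D3(BJ)/def2-SVP, are used at both levels; what is compared throughout is the electronic reaction energy in the gas phase.

For the reaction energy at B3LYP-D3(BJ)/def2-SVP the calculation returns -31.8 kcal/mol for the methyl member and -36.6 kcal/mol for the methoxy member: a difference of 4.8 kcal/mol, and the methoxy member lies lower.

The methyl member has a reaction energy of -25.0 kcal/mol at B3LYP-D3(BJ)/def2-TZVP, the methoxy member one of -29.2 kcal/mol; the two differ by 4.2 kcal/mol, with the methoxy member the lower.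

On paper, the methoxy member's reaction forwards and the methyl member's backwards add up to an exchange, whose energy is the methoxy member's reaction energy less the methyl member's.

The methyl member's reaction energy shifts by +6.8 kcal/mol between B3LYP-D3(BJ)/def2-SVP and B3LYP-D3(BJ)/def2-TZVP; the methoxy member's shifts by +7.4 kcal/mol; the difference reads -4.8 kcal/mol at B3LYP-D3(BJ)/def2-SVP and -4.2 kcal/mol at B3LYP-D3(BJ)/def2-TZVP and so changes by 0.6 kcal/mol.

The count for this class covers 286 pairs built from 353 reactions: by size, reaction energies shift by 7.1 kcal/mol in the median and differences change by 0.6 kcal/mol; eight in ten differences change by no more than 1.1 kcal/mol; a lower member is named at B3LYP-D3(BJ)/def2-SVP in 195 pairs; at B3LYP-D3(BJ)/def2-TZVP that member stays lower in 176, gives way in none, and the call is too close in 19; this pair is part of that count.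

Looking ahead to the next pair of this class, estimate the difference at B3LYP-D3(BJ)/def2-TZVP by the one at B3LYP-D3(BJ)/def2-SVP; eight times out of ten the two lie within 1.1 kcal/mol; the lower member stays the lower in 176 of 195 pairs that can be ranked; single reaction energies are shifted at least twice as much, 7.1 kcal/mol against 0.6 kcal/mol in the median; what is measured is the change of level, not the error of either level.

Held against that rule, this pair's difference changes by 0.6 kcal/mol, within the rule's 1.1 kcal/mol; and the methoxy member keeps the lower reaction energy from B3LYP-D3(BJ)/def2-SVP to B3LYP-D3(BJ)/def2-TZVP.

How often such an estimate holds was counted on some computed cases of the class; for further cases it may hold less often.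

With the geometries unchanged, a better level, ωB97M-V/def2-TZVP, gives reaction energies of -35.6 kcal/mol for the methyl member and -40.9 kcal/mol for the methoxy member.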